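`C[C:2]([CH:7]=[CH2:1])=[CH2:6].O=C[C:3](Br)=[CH2:4]`

Six atoms make up the ring in which the bonds change: C1, C7, C2 and C6 from one molecule, C3 and C4 from the other. On the bench drawing, the whole change reads `C[C:2]([CH:7]=[CH2:1])=[CH2:6].O=C[C:3](Br)=[CH2:4]>>C[C:2]1=[CH:7][CH2:1][CH2:4][C@:3](Br)(C=O)[CH2:6]1`.

The four-carbon partner is isoprene, `C[C:2]([CH:7]=[CH2:1])=[CH2:6]`. Its chain runs from C6 through C2 and C7 to C1, and its two ends, C6 and C1, are plain methylene carbons. C2 is an inner carbon of that chain and carries the methyl group, the one substituent on this molecule. C7, the other inner carbon, carries a single hydrogen.

The other partner is an aldehyde with a bromine on the carbon next to the carbonyl, `O=C[C:3](Br)=[CH2:4]`. Its alkene has two very different ends. C3 carries both the bromine and the aldehyde group, while C4 is a bare methylene end.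

The two molecules join end to end, with the diene part s-cis, along the exo path. The new bond C1-C4 forms, and in the same step the new bond C6-C3 forms. C1-C7 drops to a single bond, C2-C6 drops to a single bond and C4-C3 drops to a single bond, while C7-C2 rises to a double bond. No bond breaks outright.

The product is a cyclohexene, `C[C:2]1=[CH:7][CH2:1][CH2:4][C@:3](Br)(C=O)[CH2:6]1`. Its six-membered ring holds one double bond, between C2 and C7, and the methyl group stays on C2. C1 and C4 are now neighbouring ring methylenes. C6 is a ring methylene between C2 and C3. C3 is a ring carbon that keeps the bromine and the intact aldehyde group, and it is drawn as a stereocentre.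

A card of this reaction's class is counted over 39 reactions that we have computed ourselves, each with a path that joins its two ends; each is, as drawn, a Diels-Alder reaction; all of them are computed here along the path that puts the dienophile's carbonyl, cyano or nitro group exo (away from the diene's inner carbons) and places the carbon that bears it 1,3 to the diene's substituted carbon on the new ring, and pair a 2-substituted open-chain diene with a 1,1-disubstituted alkene. Energies are electronic energies at ωB97M-V/def2-TZVP//B3LYP-D3(BJ)/def2-SVP in the gas phase; a barrier counts from the separated molecules. On the card the middle eight tenths of the barriers run from 15.8 kcal/mol to 18.5 kcal/mol, around a median of 17.6 kcal/mol. The card's test on itself: each member is left out in turn and given the median of the others; the mean absolute error is 1.0 kcal/mol, and 90% of the estimates lie within two kcal/mol. The card's estimate for this reaction, made without it, comes to 17.6 kcal/mol. Computed for this reaction itself, the barrier is 17.0 kcal/mol. Among the card's barriers this one lies inside the span that holds eight of ten. The estimate is 0.6 kcal/mol too high; this miss is about as large as the card's mean error, 1.0 kcal/mol. At the saddle point, for C1-C4 eight of ten of the card's reactions have 1.99 Å to 2.11 Å, the card estimates 2.05 Å, and the calculation gives 2.01 Å; for C6-C3 eight of ten of the card's reactions have 2.45 Å to 2.64 Å, the card estimates 2.53 Å, and the calculation gives 2.63 Å. As judged by how far its bonds have changed, the saddle point is early.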